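The bonds to break in `O=[S@@:1]1[CH2:9][C:4](c2ccoc2)=[CH:3][CH2:5][O:2]1>>O=[S:1]=[O:2].c1cc([C:4](=[CH2:9])[CH:3]=[CH2:5])co1` are C9-S1 and C5-O2. The step drawn here, read from left to right, is a retro-hetero-Diels-Alder loss of sulfur dioxide from a sultine to a diene. On the left stands one molecule, built on a ring of six atoms that runs S1, C9, C4, C3, C5, O2 and closes from O2 back to S1. S1 is a stereocentre and carries a second oxygen outside the ring, doubly bonded to it. C9 and C5 are methylene carbons, and C3 carries one hydrogen. C4 carries a furan ring, attached through a carbon that has no bond to the furan oxygen. On the right stand two molecules. One is sulfur dioxide, made up of S1, O2 and the second oxygen. The other is an open-chain diene with the furan ring on C4 and a methylene end at each of C9 and C5. No pair of atoms that is unbonded on the left is bonded on the right. The new bonds on the product side are the added second bonds between atoms already joined. C9-C4 rises to a double bond, and C3-C5 rises to a double bond. C4-C3 drops to a single bond. O2-S1 rises to a double bond. The stereocentre at S1 is gone on the product side. In this class one molecule becomes two; geometries, harmonic frequencies and energies are all computed at B3LYP-D3(BJ)/def2-SVP in the gas phase; each reaction energy is the difference between the separate, relaxed molecules of the two sides: what the product side has, less what the reactant side has; free energies are for ideal gases at 298.15 K, each species at 1 atm. The electronic reaction energy of this step, 17.4 kcal/mol, becomes 1.3 kcal/mol in free energy: the correction amounts to -16.1 kcal/mol. The entropy term alone comes to -13.5 kcal/mol: two molecules move and turn freely where one did, and what was vibration is now free motion; zero-point energy and thermal enthalpy make up the other -2.6 kcal/mol of the correction. For the 8,144 computed steps of whatever class in which one molecule becomes two, the largest with 24 non-hydrogen atoms, the corrections centre on a median of -15.1 kcal/mol, with four in five between -17.1 kcal/mol and -13.3 kcal/mol; for a similar step of a class not counted here: take 15.1 kcal/mol off its electronic reaction energy; margin 2.0 kcal/mol. The margin is too narrow for some kinds of splitting, though, which take off about 18 kcal/mol. Counting this class alone, 326 steps give a median correction of -16.3 kcal/mol, four in five between -17.0 kcal/mol and -15.7 kcal/mol; the step told here stands inside that range. The class's rule gives a further step's reaction energy in free energy as its electronic reaction energy less 16.3 kcal/mol, give or take 0.7 kcal/mol (how far that range reaches from its median); such a margin covers the correction alone and says nothing of how accurate either reaction energy is. This step by the coarser rule: 2.3 kcal/mol, against 1.3 kcal/mol from the calculation, a gap of 1.0 kcal/mol, inside that rule's margin of 2.0 kcal/mol. With the class known, 17.4 kcal/mol less 16.3 kcal/mol comes to 1.1 kcal/mol, which leaves 0.2 kcal/mol to the computed 1.3 kcal/mol, inside the class's margin of 0.7 kcal/mol; on this step the class's rule is the closer of the two. The def2-SVP basis is too small for the bonds of oxidised sulfur. This step's electronic reaction energy is better taken from ωB97M-V/def2-TZVP, which on the same geometries gives +10.6 kcal/mol. In free energy that makes -5.5 kcal/mol, which is downhill, not uphill.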